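The step as drawn is `C(C)(C)n1c2[n:3]cc(C(=O)NCc3ccco3)cc2cn1.C=C[CH2:6][Br:1]>>c1(C(NCc2ccco2)=O)cc2cnn(c2[n+:3]([CH2:6]C=C)c1)C(C)C.[Br-:1]`. In the substrate, N3 is a ring nitrogen with no substituent, flanked by a ring carbon bearing one hydrogen and by a ring-fusion carbon. That fusion carbon carries the ring nitrogen with the isopropyl group. The amide group, whose nitrogen holds a methylene linked to the furan ring, stands on the ring carbon next to the hydrogen-bearing neighbour of N3. In the allyl bromide, C6 is a methylene carbon bonded to Br1 and to the vinyl group. In the product, N3 bears the allyl group and a formal positive charge, and Br1 is a bromide anion. Two bonds change: N3-C6 forms and C6-Br1 breaks. What happens here is a displacement of halide from an alkyl halide by a pyridine-type ring nitrogen.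

How long is C6-Br1 in the reactant, and what separates N3 from C6 at the transition state? The reactant has C6-Br1 at 1.96 Å in the path's first minimum. The computed saddle point shows N3-C6 measuring 1.91 Å and C6-Br1 at 2.58 Å in the transition state. For comparison, the product has N3-C6 of length 1.48 Å at the product end. How much bonding do these two contacts carry at the transition state? Charges and Wiberg bond orders come from GFN2-xTB. The saddle point structure has N3-C6 with a bond order of 0.40 at the saddle and C6-Br1 with a bond order of 0.42. Which partner gives electrons to the other? The substrate has given up charge at the transition state, and the allyl bromide has taken up charge at the transition state.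

How high, then, is the barrier? The source of the structures and energies is OrbMol v2, a neural network potential. The zero is the separate molecules, with gas-phase electronic energy, unless noted. For this step the calculation returns a 32.5 kcal/mol barrier. The path was followed from a single starting conformer. The potential imitates ωB97M-V/def2-TZVPD.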